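`C[C:5](C)=[CH2:4].CN[CH2:3][NH2:9]`

We begin at the board with a ring of six atoms, and we walk round it slowly: C5, H3, C3, N9, H9, C4, and back to C5. Every bond that changes lies on this ring. The reaction is `C[C:5](C)=[CH2:4].CN[CH2:3][NH2:9]>>[H]/[N:9]=[CH:3]\NC.C[CH:5](C)[CH3:4]`. On the left we have `[CH2:4]=[C:5](C)C`, where C5 carries two methyl groups and is doubly bonded to the methylene end C4, and `CN[CH2:3][NH2:9]`, where C3 carries H3 and stands between two nitrogens: N9, which carries H9, and a nitrogen with a methyl group. On the right we have `[H]/N=C\NC` and `CC(C)C`.

Reading the two sides against each other, we count two bonds that form, C5-H3 and C4-H9, and two that break, H3-C3 and H9-N9. C3-N9 rises to a double bond, and C5-C4 drops to a single bond. H3 travels from C3 to C5, and H9 travels from N9 to C4. Each of the two hydrogens crosses from one partner to the other.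

We fix two conventions for the board. Energies are given in electronic energy at B3LYP-D3(BJ)/def2-SVP in the gas phase, unless something else is named, and a barrier is counted from the complex of the two partners. Bond orders are Wiberg bond orders in the IAO basis and charges are IAO charges.

Where does the transition state lie? The transition state lies at 41% of the stretch of the path in which the bonds change. For H3 and H9 we read all four bonds that touch them there: at 41% of the stretch of the path in which the bonds change the electronic energy at B3LYP-D3(BJ)/def2-SVP in the gas phase is 42.8 kcal/mol above the complex of the two partners, with C5-H3 at 1.37 Å (bond order 0.44), C4-H9 at 1.39 Å (0.44), H3-C3 at 1.34 Å (0.49), H9-N9 at 1.28 Å (0.49). The climb to the transition state comes out as a barrier of 42.8 kcal/mol in electronic energy above the complex of the two partners at B3LYP-D3(BJ)/def2-SVP in the gas phase. Beside it stands a barrier of 50.2 kcal/mol in electronic energy above the complex of the two partners at ωB97M-V/def2-TZVP//B3LYP-D3(BJ)/def2-SVP in the gas phase.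

How far have the bond changes come at this point? Judged by how far the bond changes have come, the transition state is central. Which of the two bonds that form, C5-H3 or C4-H9, has come further there? At the transition state, C5-H3 and C4-H9 are about equally far along. And which of the two that break, H3-C3 or H9-N9? H3-C3 and H9-N9 are about equally far along at the transition state.

Do the two new bonds change together or one after the other? Along the path C5-H3 and C4-H9 change together. And the two bonds that break? Along the path H3-C3 and H9-N9 change together. The path runs in one stage.

Next we return to H3 and H9 and read the same four bonds: at 74% of the stretch of the path in which the bonds change the electronic energy at B3LYP-D3(BJ)/def2-SVP in the gas phase is 17.5 kcal/mol above the complex of the two partners, with C5-H3 at 1.08 Å (bond order 0.85), C4-H9 at 1.11 Å (0.88), H3-C3 at 1.73 Å (0.08), H9-N9 at 1.77 Å (0.08). The point at 74% of that stretch is not the path's end: its energy stands 33.1 kcal/mol above the minimum at the product end of the path. The calculation gives a -15.6 kcal/mol reaction energy in electronic energy between the minima at the two ends of the path at B3LYP-D3(BJ)/def2-SVP in the gas phase.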